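Which bonds have to be made and broken, atom label by atom label, in `COC[C-:9]([CH:1]=[CH2:3])[N+:8]#[C:4]C>>COC[C:9]1=[CH:1][CH2:3][C:4](C)=[N:8]1`?

The step drawn here, read from left to right, is a 1,5-electrocyclisation of a C-vinyl nitrile ylide.

C4-C3 is the one new bond that has to be made, and no link between two atoms is lost outright. The reactant `[CH2:3]=[CH:1][C-:9](COC)[N+:8]#[C:4]C` is an open chain: C9 bears the formal negative charge, N8 bears the formal positive charge, and a triple bond joins N8 to C4. C9 also carries a methoxymethyl group, and C1 links C9 to C3, the methylene end of the vinyl group. C4 carries a methyl group. In the product `COC[C:9]1=[CH:1][CH2:3][C:4](C)=[N:8]1`, the new bond closes a five-membered ring of C9, C1, C3, C4 and N8, and neither formal charge remains. C1-C3 drops to a single bond, C9-C1 rises to a double bond, and C4-N8 drops from a triple bond to a double bond.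

One set of geometries, optimised at B3LYP-D3(BJ)/def2-SVP, serves both levels; each reaction energy is taken between the reactant and the product, each at its lowest located minimum; the energies are electronic, in the gas phase. For this step the calculation gives a reaction energy of -47.5 kcal/mol at M06-2X/def2-TZVP and of -51.5 kcal/mol at ωB97M-V/def2-TZVP: the reaction energy shifts by -4.0 kcal/mol. For this class (99 counted steps), the median shift is -3.9 kcal/mol, with eight of ten between -4.2 kcal/mol and -3.2 kcal/mol; this step is among those counted and lies inside that span. Given a further step of the class, take 3.9 kcal/mol off its reaction energy at M06-2X/def2-TZVP to estimate the one at ωB97M-V/def2-TZVP, give or take 0.7 kcal/mol, as far as that span reaches from the median; what the margin covers is the shift's spread among the counted steps, not the error of either level. Applied to this step, the rule turns -47.5 kcal/mol into -51.4 kcal/mol (less 3.9 kcal/mol); the value computed at ωB97M-V/def2-TZVP is -51.5 kcal/mol; the difference, 0.1 kcal/mol, is inside the margin.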